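Where can the methyl hydrogen of this fluorinated triene go, and how high is the barrier on each path?

Let us begin with the drawing: `F/[C:5]([CH3:6])=[CH:4]/[CH:11]=[CH:10]\[CH:3]=[CH:9]\F`. C6 is a methyl carbon and H6 is one of its hydrogens. C6 sits on C5, which also bears a fluorine, and C5 is double-bonded to C4. From there the chain runs through C11, C10 and C3 to C9, which carries the other fluorine. C4, C11, C10 and C3 bear only hydrogens. The double bonds lie at C5-C4, C11-C10 and C3-C9, with single bonds between them.

Two carbons of that chain can take up H6, and each choice is a path of its own. The one-seven hydrogen shift to ZZ-triene is drawn as `F/[C:5]([CH3:6])=[CH:4]/[CH:11]=[CH:10]\[CH:3]=[CH:9]\F>>F[C:5](=[CH2:6])/[CH:4]=[CH:11]\[CH:10]=[CH:3]/[CH2:9]F`. There H6-C6 breaks and H6-C9 forms. C6-C5, C4-C11 and C10-C3 each rise to a double bond, while C5-C4, C11-C10 and C3-C9 each drop to a single bond. C9 ends as a saturated carbon bearing its fluorine.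

The one-five hydrogen shift to EZ-triene is drawn as `F/C=C/[CH:10]=[CH:11]\[CH:4]=[C:5](\F)[CH3:6]>>F/C=C/[CH2:10]/[CH:11]=[CH:4]\[C:5](F)=[CH2:6]`. Here H6-C6 breaks too, but H6-C10 forms. C6-C5 and C4-C11 rise to double bonds, while C5-C4 and C11-C10 drop to single bonds. The double bond carrying the other fluorine stays as drawn, and C10 ends as a saturated carbon between two double bonds.

What might one foresee from these structures alone? The forecaster reasoned that the one-five shift would fold the chain sharply. The forecaster reasoned that the one-seven shift would twist gently through a helix. The forecaster thought that the chain would coil into that helix with every double-bond configuration kept. The forecaster expected that the conjugated triene from the one-seven shift would lend stabilization to its transition state. The forecaster expected that the one-seven shift would have the lower barrier by a definite gap.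

Barriers are counted from the reactant at its lowest located minimum; unless something else is named they are given in electronic energy, in the gas phase, at ωB97M-V/def2-TZVP//B3LYP-D3(BJ)/def2-SVP. On the ordering of the two paths, the blind forecast that the one-seven hydrogen shift to ZZ-triene path would have the lower barrier holds: the barrier in electronic energy above the reactant at its lowest located minimum at ωB97M-V/def2-TZVP//B3LYP-D3(BJ)/def2-SVP in the gas phase on the one-seven hydrogen shift to ZZ-triene path, 32.8 kcal/mol, is lower than that on the one-five hydrogen shift to EZ-triene path, 45.9 kcal/mol. The blind forecast of 8.0 kcal/mol for the gap by which the one-seven hydrogen shift to ZZ-triene path would lie below the other, both barriers taken in electronic energy above the reactant at its lowest located minimum at ωB97M-V/def2-TZVP//B3LYP-D3(BJ)/def2-SVP in the gas phase, came out 5.1 kcal/mol too small.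

Now let us follow each path to its saddle point. Bond orders are Wiberg bond orders in the IAO basis, at B3LYP-D3(BJ)/def2-SVP. The optimised structure on the one-seven shift has lengths of 1.36 Å for H6-C9 and 1.39 Å for H6-C6 at the transition state of the one-seven hydrogen shift to ZZ-triene path. H6-C6 and H6-C9 are about equally far along at the transition state of the one-seven hydrogen shift to ZZ-triene path. Turning to the one-five shift, the calculation shows lengths of 1.46 Å for H6-C10 and 1.45 Å for H6-C6 at the transition state of the one-five hydrogen shift to EZ-triene path. At the transition state of the one-five hydrogen shift to EZ-triene path, H6-C6 and H6-C10 are about equally far along. Across the pair, the transition state is central in both paths.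

Set side by side, the barrier in electronic energy above the reactant at its lowest located minimum at ωB97M-V/def2-TZVP//B3LYP-D3(BJ)/def2-SVP in the gas phase of the one-seven hydrogen shift to ZZ-triene path lies 13.1 kcal/mol below that of the one-five hydrogen shift to EZ-triene path. The one-seven hydrogen shift to ZZ-triene path is favoured over the one-five hydrogen shift to EZ-triene path, of the paths computed.

What differs between the two saddle points? One difference lies in the breaking bond: H6-C6 at the transition state of the one-seven hydrogen shift to ZZ-triene path, 1.39 Å, is shorter than that bond at the transition state of the one-five hydrogen shift to EZ-triene path, 1.45 Å. As for overall progress, the two paths are about the same in the mean share of their change in bond order that the two forming and breaking bonds have made and the synchronicity, all at the transition state.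

Now look at the products. For the two sides of each shift, the reaction energy in electronic energy between the separate, relaxed molecules of the two sides at ωB97M-V/def2-TZVP//B3LYP-D3(BJ)/def2-SVP in the gas phase on the one-five hydrogen shift to EZ-triene path, 8.2 kcal/mol, is higher than that on the one-seven hydrogen shift to ZZ-triene path, 6.9 kcal/mol.

One further pair of barriers comes from the level used for the geometries. The barrier in electronic energy above the reactant at its lowest located minimum at B3LYP-D3(BJ)/def2-SVP in the gas phase on the one-seven hydrogen shift to ZZ-triene path, 26.9 kcal/mol, is lower than that on the one-five hydrogen shift to EZ-triene path, 44.3 kcal/mol.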